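`C1CC1[NH2+:7][BH3-:9].Fc1cccc([N:5]=[CH2:3])c1>>C1CC1[NH:7][BH2:9].Fc1cccc([NH:5][CH3:3])c1`

`C1CC1[NH2+:7][BH3-:9].Fc1ccccc1[N:5]=[CH2:3]>>C1CC1[NH:7][BH2:9].Fc1ccccc1[NH:5][CH3:3]`

Each of the two reactions drawn here, read from left to right, is a transfer of two hydrogens from an amine borane to an imine.

What stays the same in the 3-fluorophenyl member and the 2-fluorophenyl member is the amine borane: a three-membered carbon ring hangs on N7, N7 also carries H7 and a second hydrogen, and B9, bonded to N7, carries H9 and two other hydrogens. N7 is drawn with a formal plus charge and B9 with a formal minus charge. The imine has the same core in both: C3 is a methylene end joined by a double bond to N5, and N5 is bonded to a benzene ring. The bond changes are the same in both reactions. H7-N7 breaks and H7-N5 forms; B9-H9 breaks and H9-C3 forms. C3-N5 drops to a single bond. The one group that is changed is the fluorine on the benzene ring, which stands on neither N5 nor C3. In the 2-fluorophenyl member its ring carbon is directly next to the ring carbon bonded to N5; in the 3-fluorophenyl member one ring carbon lies between those two. The products are a neutral boron compound, in which N7 keeps the three-membered ring and one hydrogen and B9 keeps two hydrogens, and a secondary amine: C3 has become a methyl group on N5, and N5 carries the former H7 and the fluorinated ring.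

The energies at both levels rest on the geometries optimised at B3LYP-D3(BJ)/def2-SVP; the numbers compared are electronic energies in the gas phase; two barriers that lie 1.0 kcal/mol or less apart count as too close to call; the zero of both barriers is the separated molecules. At M06-2X/def2-TZVP the calculation gives 7.1 kcal/mol for the 3-fluorophenyl member and 4.5 kcal/mol for the 2-fluorophenyl member; between the two lies a gap of 2.6 kcal/mol, the 2-fluorophenyl member being the lower. At ωB97M-V/def2-TZVP, the 3-fluorophenyl member has a barrier of 8.6 kcal/mol and the 2-fluorophenyl member one of 5.9 kcal/mol: the two lie 2.7 kcal/mol apart, and the 2-fluorophenyl member has the lower barrier. Set against M06-2X/def2-TZVP, ωB97M-V/def2-TZVP moves the 3-fluorophenyl member's barrier by +1.5 kcal/mol and the 2-fluorophenyl member's by +1.4 kcal/mol; with its sign, as the 2-fluorophenyl member's barrier less the 3-fluorophenyl member's, the gap reads -2.6 kcal/mol and then -2.7 kcal/mol: a move of 0.1 kcal/mol. Across 149 counted pairs of 124 reactions in this class, by size, the median move is 1.8 kcal/mol for a barrier and 0.2 kcal/mol for a gap, and eight gaps of ten move by 0.5 kcal/mol or less; the order that is called at M06-2X/def2-TZVP, in 92 pairs, stands at ωB97M-V/def2-TZVP in 84, is turned round in none and is too close to call in 8; the class's count takes in this pair too. When a further pair of the class is taken up, the gap at ωB97M-V/def2-TZVP is usually found within 0.5 kcal/mol of the gap at M06-2X/def2-TZVP; a barrier by itself moves by 1.8 kcal/mol in the median, at least twice as far as a gap (0.2 kcal/mol); these numbers leave aside how near either level comes to the truth. Here the gap moves by 0.1 kcal/mol, which is within the allowance of 0.5 kcal/mol; the order of the two holds, with the 2-fluorophenyl member the lower at M06-2X/def2-TZVP as at ωB97M-V/def2-TZVP.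

How often such an estimate holds was counted on some computed cases of the class; for further cases it may hold less often.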